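Let us get the drawing up and read it slowly, with nothing on the board but the atoms. `c1csc([C:3]#[N+:8][O-:7])c1.C[C:4](CC#N)=[CH2:9]>>C[C@:4]1(CC#N)[O:7][N:8]=[C:3](c2cccs2)[CH2:9]1`

Start with the left-hand partner, `[O-:7][N+:8]#[C:3]c1cccs1`. C3 carries a thiophene ring, joined through the ring carbon next to sulfur. C3 is triply bonded to N8, N8 bears the formal plus charge, and O7, bonded to N8, bears the formal minus charge.

Now the right-hand partner, `[CH2:9]=[C:4](C)CC#N`. Its double bond joins C4 and C9. C9 is a bare methylene end with its two hydrogens. C4 carries two groups: a methyl group and a methylene arm that leads on to a cyano group. So one end of the double bond has two carbon substituents and the other has none.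

On the far side of the arrow stands `C[C@@:4]1(CC#N)[CH2:9][C:3](c2cccs2)=[N:8][O:7]1`. Reading round its ring we meet O7, N8, C3, C9 and C4, and C4 is joined back to O7, so a ring of five atoms closes. C3 keeps the thiophene ring, and C4 keeps the methyl group and the cyano-bearing arm.

Two bonds form: C3-C9 and O7-C4. C4-C9 drops to a single bond. C3-N8 is drawn triple on the left and double on the right.

As drawn, from left to right, this step is a 1,3-dipolar cycloaddition of a nitrile oxide to an alkene.

We are about to walk along the path, so we fix our terms. Here the level is B3LYP-D3(BJ)/def2-SVP in the gas phase, energies are told in electronic energy and a barrier is measured from the complex of the two partners, save where something else is named. The charges are IAO charges and the bond orders are of Wiberg's kind, in the IAO basis. Along the path the bonds change in one stage.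

Where on the path does the transition state lie? The transition state lies at 30% of the stretch of the path in which the bonds change. Our eyes go to C3-C9 and O7-C4. The point at 30% of the stretch of the path in which the bonds change has an electronic energy at B3LYP-D3(BJ)/def2-SVP in the gas phase of 14.5 kcal/mol above the complex of the two partners, with 2.22 Å for C3-C9 (bond order 0.29), 2.39 Å for O7-C4 (0.18).

How high is the climb to the transition state? In the calculation the climb comes out as a barrier that comes to 14.5 kcal/mol in electronic energy above the complex of the two partners at B3LYP-D3(BJ)/def2-SVP in the gas phase, and beside it stands a barrier that comes to 16.9 kcal/mol in electronic energy above the complex of the two partners at ωB97M-V/def2-TZVP//B3LYP-D3(BJ)/def2-SVP in the gas phase.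

How far along their change in bond order are the forming bonds at the transition state? At the transition state the two forming bonds stand, on average, at 25% of their change in bond order; under 40% counts as early and over 60% as late, so it is early; the per cent of the stretch measures something else, the place on the way.

We move our marker on along the path and read C3-C9 and O7-C4 once more. The point at 74% of the stretch of the path in which the bonds change has an electronic energy at B3LYP-D3(BJ)/def2-SVP in the gas phase of 11.3 kcal/mol below the complex of the two partners, with 1.67 Å for C3-C9 (bond order 0.89), 1.94 Å for O7-C4 (0.62). At 74% of that stretch the path is not yet at its end: the energy there lies 29.1 kcal/mol above the minimum at the product end of the path. The calculation gives a reaction energy of -40.4 kcal/mol in electronic energy between the minima at the two ends of the path at B3LYP-D3(BJ)/def2-SVP in the gas phase. With the geometries unchanged, a better level, ωB97M-V/def2-TZVP, gives this step a reaction energy of -50.0 kcal/mol.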